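Bonds to make, read off `C[Si](C)(C)[N:5]=[N+:8]=[N-:1].CC(=O)[C:6]#[CH:7]>>CC(=O)[c:6]1[n:5]([Si](C)(C)C)[n:8][n:1][cH:7]1`: N5-C6 and N1-C7. The step drawn here, read from left to right, is a 1,3-dipolar cycloaddition of an azide to an alkyne. The azide is `C[Si](C)(C)[N:5]=[N+:8]=[N-:1]`, a chain of three nitrogens. N5 carries the trimethylsilyl group and is double-bonded to N8. N8 carries the formal positive charge and is double-bonded in turn to N1, the open end of the chain, which carries the formal negative charge. The alkyne is `[CH:7]#[C:6]C(C)=O`, a four-carbon ketone with its triple bond at the end of the chain. C6 and C7 are the two alkyne carbons: C6 carries the acetyl group, and C7 carries a single hydrogen. The new N5-C6 bond joins the silylated nitrogen to the acetyl-bearing carbon, and the new N1-C7 bond joins the open end of the azide to the hydrogen-bearing carbon. What is new in the product `CC(=O)[c:6]1[cH:7][n:1][n:8][n:5]1[Si](C)(C)C`, a triazole, is a five-membered ring, with the silyl group and the acetyl group on neighbouring ring atoms and N1 bearing only its two ring neighbours. C6-C7, a triple bond in the alkyne, is now a ring bond, and so is N8-N1. Both barriers count from the separated molecules, at B3LYP-D3(BJ)/def2-SVP in the gas phase, with geometries and harmonic frequencies of that level; in this class two molecules meet at the saddle point. To the electronic barrier is added the change in zero-point energy, the energy that a molecule's vibrations keep even at absolute zero. For this step the calculation gives 10.1 kcal/mol in electronic energy and 11.2 kcal/mol with zero-point energy: its correction is +1.1 kcal/mol. The class is counted over 177 steps: their median correction is +0.7 kcal/mol, and four in five of them fall between +0.5 kcal/mol and +0.9 kcal/mol; the step told here lies over that range. A margin of 0.2 kcal/mol around the electronic barrier plus 0.7 kcal/mol took in at least four in five of these steps: keep it for a further step. Applied here the rule yields 10.8 kcal/mol, the calculation 11.2 kcal/mol; that leaves 0.4 kcal/mol, which is outside the margin. B3LYP-D3(BJ)/def2-SVP puts this step's electronic barrier too low: on the same geometries ωB97M-V/def2-TZVP gives 17.1 kcal/mol.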